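`C=[C:4](C)[O:2][NH:7][NH2:5]`

Let us start with the bookkeeping of bonds. C4-N5 forms, C4-O2 breaks, N7-N5 breaks, and N7-O2 rises to a double bond. You can read all of this off the labelled reaction, `C=[C:4](C)[O:2][NH:7][NH2:5]>>C=[C:4](C)[NH2:5].[O:2]=[NH:7]`.

Look at the reactant, `C=[C:4](C)[O:2][NH:7][NH2:5]`. The carbon C4 carries a methyl group, a terminal methylene group and the oxygen O2. From O2 the chain runs on to N7 and then to the end nitrogen N5. What has to happen? N5 has to travel from N7 to C4, while O2 lets go of C4 and stays with N7. The products are then the enamine `C=C(C)N` and the small fragment `N=O`.

Which atoms take part at the saddle point? They are C4, O2, N7 and N5, and there the reacting atoms form a ring of four atoms. The carbon-carbon double bond next to C4 is drawn the same on both sides of the arrow.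

Now you need an energy, and an energy always belongs to a level. So, the convention: energies are given in electronic energy at B3LYP-D3(BJ)/def2-SVP in the gas phase, unless something else is named, and a barrier is counted from the minimum at the reactant end of the path. The saddle point and the minima on both sides of it were optimised at B3LYP-D3(BJ)/def2-SVP; each further level is a single point on those geometries.

How high is the climb from the reactant minimum? The optimisation's own level yields a barrier in electronic energy above the minimum at the reactant end of the path at B3LYP-D3(BJ)/def2-SVP in the gas phase that comes to 62.4 kcal/mol. And where does the product end lie? The same calculation finds a 1.8 kcal/mol reaction energy in electronic energy between the minima at the two ends of the path at B3LYP-D3(BJ)/def2-SVP in the gas phase.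

What does the number look like elsewhere? We take the levels one by one, beginning with the one whose name stands closest. In that single point you meet a barrier in electronic energy above the minimum at the reactant end of the path at B3LYP/def2-SVP//B3LYP-D3(BJ)/def2-SVP in the gas phase that comes to 63.4 kcal/mol. Set against the starting value, going from B3LYP-D3(BJ)/def2-SVP to B3LYP/def2-SVP//B3LYP-D3(BJ)/def2-SVP, in electronic energy in the gas phase, moves the barrier, counted from the minimum at the reactant end of the path, by 1.0 kcal/mol, which counts as about the same. For the two ends of the path it returns a 1.7 kcal/mol reaction energy in electronic energy between the minima at the two ends of the path at B3LYP/def2-SVP//B3LYP-D3(BJ)/def2-SVP in the gas phase.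

Next comes a level with another name in both of its parts. Here the step has a barrier in electronic energy above the minimum at the reactant end of the path at M06-2X/def2-TZVP//B3LYP-D3(BJ)/def2-SVP in the gas phase that comes to 64.4 kcal/mol. As for the difference, going from B3LYP-D3(BJ)/def2-SVP to M06-2X/def2-TZVP//B3LYP-D3(BJ)/def2-SVP, in electronic energy in the gas phase, raises the barrier, counted from the minimum at the reactant end of the path, by 2.0 kcal/mol. Its value for the products is a 5.1 kcal/mol reaction energy in electronic energy between the minima at the two ends of the path at M06-2X/def2-TZVP//B3LYP-D3(BJ)/def2-SVP in the gas phase.

One level remains. What does it say about the same saddle point? You get a barrier in electronic energy above the minimum at the reactant end of the path at ωB97M-V/def2-TZVP//B3LYP-D3(BJ)/def2-SVP in the gas phase that comes to 62.0 kcal/mol. The products come with a 3.3 kcal/mol reaction energy in electronic energy between the minima at the two ends of the path at ωB97M-V/def2-TZVP//B3LYP-D3(BJ)/def2-SVP in the gas phase. And the comparison with the geometry's own level: going from B3LYP-D3(BJ)/def2-SVP to ωB97M-V/def2-TZVP//B3LYP-D3(BJ)/def2-SVP, in electronic energy in the gas phase, moves the barrier, counted from the minimum at the reactant end of the path, by 0.5 kcal/mol, which counts as about the same.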